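In the reactant `C[C:4]#[N+:1][CH-:3]/[CH:8]=[C:9](\[CH3:5])c1cccc(Cl)c1`, C4 carries a methyl group and is joined by a triple bond to N1, which bears the formal positive charge. C3, bearing one hydrogen and the formal negative charge, links N1 to C8, and a double bond joins C8 to C9. C9 carries the chlorophenyl ring, with its chlorine meta to C9, and the methyl carbon C5, which holds H5. The step as drawn is `C[C:4]#[N+:1][CH-:3]/[CH:8]=[C:9](/c1cccc(Cl)c1)[CH3:5]>>C/[CH:4]=[N:1]/[CH:3]=[CH:8]\[C:9](c1cccc(Cl)c1)=[CH2:5]`. The step drawn here, read from left to right, is a [1,6] shift of hydrogen from a methyl group, cis to the dipole on the far carbon of the vinyl group, to the nitrile carbon of a C-vinyl nitrile ylide, giving a 2-azatriene. The product `[CH2:5]=[C:9](/[CH:8]=[CH:3]\[N:1]=[CH:4]\C)c1cccc(Cl)c1` is a neutral open chain with no formal charges, running from C4 through N1, C3, C8 and C9 to C5. H5-C4 is the new bond on the product side and H5-C5 is gone: H5 passes from C5 to C4. C4 then carries the former H5 beside its methyl group, and C5 is a methylene end. C5-C9 rises to a double bond and C8-C3 rises to a double bond, while C9-C8 drops to a single bond. The carbon-nitrogen triple bond of the reactant stands as a double bond in the product. Across the double bond between C3 and C8, the atoms C9 and N1 are drawn cis. Each reaction energy is taken between the reactant and the product, each at its lowest located minimum; the geometries come from B3LYP-D3(BJ)/def2-SVP and stay the same at both levels; electronic energies in the gas phase are used throughout. At B3LYP-D3(BJ)/def2-SVP this step's reaction energy is -18.9 kcal/mol; at ωB97M-V/def2-TZVP it is -26.0 kcal/mol; the shift is -7.1 kcal/mol. Among the 166 steps counted for this class, the shift has its median at -4.0 kcal/mol; -5.5 kcal/mol to -2.6 kcal/mol holds eight of ten; this step, one of those counted, lies under that span. As to a further step of the class, the reaction energy at ωB97M-V/def2-TZVP is estimated as the one at B3LYP-D3(BJ)/def2-SVP less 4.0 kcal/mol, with a margin of 1.5 kcal/mol, as far as that span reaches from the median; that margin is on the change of level alone. This step by the rule: -18.9 kcal/mol less 4.0 kcal/mol comes to -22.9 kcal/mol, where ωB97M-V/def2-TZVP gives -26.0 kcal/mol; the two values lie 3.1 kcal/mol apart, outside the margin; taken over unchanged, the value at B3LYP-D3(BJ)/def2-SVP would lie 7.1 kcal/mol from the one at ωB97M-V/def2-TZVP.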